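`CC/[C:2](=[N:7]\C)[O:1][c:8]1ccccc1`

Look first at what sits on the reacting atoms. C2 carries an ethyl group, N7 a methyl group, and O1 a phenyl ring joined through its carbon C8. C2 is double-bonded to N7 and single-bonded to O1. Here is the step as drawn: `CC/[C:2](=[N:7]\C)[O:1][c:8]1ccccc1>>CC[C:2]([N:7](C)[c:8]1ccccc1)=[O:1]`. The step drawn here, read from left to right, is a Chapman rearrangement.

What must change? C8-N7 forms and C8-O1 breaks, so the phenyl ring passes from oxygen to nitrogen. O1-C2 rises to a double bond and C2-N7 drops to a single bond.

How high is that climb? From the structures one would expect N7 to attack C8 while the bond to O1 loosens. The forecaster pictured C8 as bound to O1 and N7 at once. The forecaster reasoned that this geometry would force poor overlap at C8. It argued that a phenyl ring with no electron-withdrawing substituents could stabilize the charge pushed into it only poorly. The forecaster concluded that both features would push the barrier up.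

And the reaction energy? The forecaster reasoned that the amide would be more stable than its imidate isomer. It thought that the strong carbonyl bond and the conjugation of the nitrogen lone pair should pay for the step. It judged that moving the aryl group would cost little. The step should therefore run downhill.

Now for the energies. The level is ωB97M-V/def2-TZVP//B3LYP-D3(BJ)/def2-SVP in the gas phase and the energies are given in electronic energy, unless something else is named; a barrier is counted from the reactant at its lowest located minimum. Start from the saddle point itself: the calculation finds a barrier in electronic energy above the reactant at its lowest located minimum at ωB97M-V/def2-TZVP//B3LYP-D3(BJ)/def2-SVP in the gas phase that comes to 40.9 kcal/mol. The blind forecast of 40.0 kcal/mol for the barrier in electronic energy above the reactant at its lowest located minimum at ωB97M-V/def2-TZVP//B3LYP-D3(BJ)/def2-SVP in the gas phase lies 0.9 kcal/mol under the calculated value and counts as a hit.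

What does zero-point energy do? You now have a barrier in electronic energy with zero-point energy above the reactant at its lowest located minimum at ωB97M-V/def2-TZVP//B3LYP-D3(BJ)/def2-SVP in the gas phase that comes to 39.3 kcal/mol. For enthalpy you get a barrier in enthalpy above the reactant at its lowest located minimum at ωB97M-V/def2-TZVP//B3LYP-D3(BJ)/def2-SVP in the gas phase that comes to 39.2 kcal/mol. Free energy comes next, with a barrier in free energy (harmonic, 1 atm) above the reactant at its lowest located minimum at ωB97M-V/def2-TZVP//B3LYP-D3(BJ)/def2-SVP in the gas phase that comes to 40.0 kcal/mol. Treat the low modes after Grimme and you reach a barrier in free energy (low modes after Grimme, 1 atm) above the reactant at its lowest located minimum at ωB97M-V/def2-TZVP//B3LYP-D3(BJ)/def2-SVP in the gas phase that comes to 39.5 kcal/mol.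

What is a standard state? It is the reference concentration at which a dissolved species is counted in a free energy, in place of a reference pressure for a gas. Switch to that footing and you read a barrier in free energy (harmonic, 1 M) above the reactant at its lowest located minimum at ωB97M-V/def2-TZVP//B3LYP-D3(BJ)/def2-SVP in the gas phase that comes to 40.0 kcal/mol. The Grimme treatment on this footing leaves a barrier in free energy (low modes after Grimme, 1 M) above the reactant at its lowest located minimum at ωB97M-V/def2-TZVP//B3LYP-D3(BJ)/def2-SVP in the gas phase that comes to 39.5 kcal/mol.

Where does the step lead? The path ends in a -18.2 kcal/mol reaction energy in electronic energy between the minima at the two ends of the path at ωB97M-V/def2-TZVP//B3LYP-D3(BJ)/def2-SVP in the gas phase. Beside it stands a -19.6 kcal/mol reaction energy in electronic energy between the minima at the two ends of the path at B3LYP-D3(BJ)/def2-SVP in the gas phase. Last comes a -20.7 kcal/mol reaction energy in electronic energy between the separate, relaxed molecules of the two sides at ωB97M-V/def2-TZVP//B3LYP-D3(BJ)/def2-SVP in the gas phase. The blind forecast of -17.0 kcal/mol for the reaction energy in electronic energy between the separate, relaxed molecules of the two sides at ωB97M-V/def2-TZVP//B3LYP-D3(BJ)/def2-SVP in the gas phase lies 3.7 kcal/mol over the calculated value.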